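What stands on or next to the reacting atoms of `C[N:2]=[N+:1]=[N-:5].COC(=O)C[C:4]#[CH:6]>>COC(=O)C[c:4]1[n:2](C)[n:1][n:5][cH:6]1`?

As drawn, from left to right, this step is a 1,3-dipolar cycloaddition of an azide to an alkyne.

In the azide, a methyl group sits on N2, the end nitrogen that is bonded to carbon. N1 is the central nitrogen, with a formal positive charge, and N5 is the bare end, with a formal negative charge. In the alkyne, C6 carries a hydrogen and C4 carries a methylene group, which joins the ester group, a carbonyl carbon with a methoxy oxygen.

Which bonds are new? Two bonds form: N2-C4 joins the nitrogen bearing the methyl group to the carbon bearing the methylene group, and N5-C6 joins the bare nitrogen end to the carbon bearing the hydrogen.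

What ring does the product hold? It holds a ring of five atoms, running C4, N2, N1, N5, C6 and back to C4. N2-N1 and N1-N5 are drawn double in the azide, and C4-C6 is drawn triple in the alkyne; in the product each of them is a ring bond. The methyl group and the methylene group stand on neighbouring ring atoms, N2 and C4.

No structure was relaxed in a solvent model: each such model acts on the gas-phase geometries as they are; the zero of every barrier is the separated molecules; barriers are told in electronic energy, at B3LYP-D3(BJ)/def2-SVP.

For this step the calculation gives a barrier of 14.9 kcal/mol in a conductor-like polarizable continuum model of acetonitrile and of 13.8 kcal/mol in the SMD (solvation model based on density) continuum model of acetonitrile; that makes a shift of -1.1 kcal/mol.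

Across the 465 steps counted in this class, the shift of the barrier has -1.1 kcal/mol as its median and -1.3 kcal/mol to -0.8 kcal/mol as the span of eight in ten; this step, itself counted, lies within that span.

As for a further step of this class, the barrier in the conductor-like model of acetonitrile less 1.1 kcal/mol serves as the estimate of the one in the SMD model of acetonitrile; the margin on that is 0.3 kcal/mol, the farthest that the span runs from its median; no error of a continuum model is in that margin, only the spread of the shift.

For the step at hand, 14.9 kcal/mol less 1.1 kcal/mol gives 13.8 kcal/mol, the very value computed in the SMD model of acetonitrile, to the tenth; without the 1.1 kcal/mol of the rule the gap is 1.1 kcal/mol.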